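Notes to self on one ring closure, forecast against calculation. What the forecaster could see: the two drawn structures, the list of changing bonds, the method and the medium. What it lacked: every number of the calculation.

The reaction is `C[C:7](C)=[N:9][C:3](C)=[C:2](O)[OH:5]>>C[C:7]1(C)[NH:9][C:3]1(C)[C:2](O)=[O:5]`. Read off the drawing: in the reactant, N9 sits between C7 and C3, C7 carries two methyl groups, C3 carries one methyl group and is doubly bonded to C2, and C2 carries two hydroxyl groups, one of them O5 with H5. In the product C7, N9 and C3 make a three-membered ring, the former H5 is on N9, and C2 is the carbon of a carboxylic acid group. So C3-C7 forms, N9-H5 forms and O5-H5 breaks. C2-C3 drops to a single bond, C7-N9 drops to a single bond, and C2-O5 rises to a double bond. The reacting atoms make a ring of six at the saddle point.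

Now the forecast. The forecaster reasoned that the ring closure is the costly part of the step. It reasoned that bending the unit C7, N9, C3 down to three-ring angles should cost a great deal of energy. The forecaster thought the methyl groups would make C7 a poorer partner for the new carbon-carbon bond. The forecaster argued that the proton transfer would help, since a protonated N9 should accept the new bond more readily and a deprotonated O5 should push electron density toward C3. It expected the conversion to the acid to repay part of the ring's cost, but it expected the distortion to be paid before the proton is delivered. The forecaster concluded that the barrier should be high. It expected H5 to sit between its two partners, somewhat nearer N9 than O5. The forecaster judged that the transition state should be late, because the carbon-carbon distance would already have to be short and the ring angles largely in place.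

The energies are electronic energies at B3LYP-D3/TZVP in the gas phase, each side as the set optimised it: the energies and the saddle point come from the RGD1 data set, which assigned the saddle point to this reaction with a trained classifier and reports no path followed from it at a DFT level. Ours are the bond orders (Wiberg, IAO basis) and the IAO charges, at B3LYP-D3(BJ)/def2-SVP on the set's geometries.

Geometry of the saddle point: the calculation gives 1.87 Å for C3-C7 and 1.77 Å for N9-H5 and 1.03 Å for O5-H5 at the transition state. In bond orders it gives a C3-C7 bond order of 0.43, an N9-H5 bond order of 0.19 and an O5-H5 bond order of 0.66. On how far each has come: C3-C7 stands at 47% of its change in bond order, and N9-H5 stands at 14% of its change in bond order. For the third bond, O5-H5 stands at 14% of its change in bond order. Across all three, the three forming and breaking bonds have made 25% of their change in bond order on average. Comparing the carbon-carbon bond with the proton's new bond: at the transition state, C3-C7 is further along than N9-H5.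

For the energies, the calculation gives a 44.0 kcal/mol barrier above the reactant. The step comes with a -9.9 kcal/mol reaction energy. The way back has a 53.9 kcal/mol reverse barrier above the product.

Verdicts, item by item. On the height: the blind forecast of 48.0 kcal/mol for the barrier came out 4.0 kcal/mol too high. On the proton's new partner: the blind forecast of 1.22 Å for N9-H5 at the transition state came out 0.55 Å too short. On its old partner: the forecast of 1.30 Å for O5-H5 came out 0.27 Å too long. On the position of the saddle point: the blind forecast that the transition state would be late does not hold: the saddle point is early.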